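One look: `[H]/[N:8]=[C:7](\C)C[CH2:5][N:1](NC)[NH2:9]>>[H]/[N:9]=[N:1]\NC.C[C:7]1([NH2:8])C[CH2:5]1`. The forecaster thought of one fragmentation in a single move. I hold that thought and read the drawing myself. The reactant is one open chain. N8 is doubly bonded to C7. C7 also carries a methyl group and a methylene. That methylene links C7 to C5. C5 is bonded to N1. N1 has three neighbours: C5, N9 and a methylamino nitrogen. N9 carries H9 and one more hydrogen. The two products are `[H]/N=N\NC` and `CC1(N)CC1`. So the chain falls into two molecules.

What has to happen? Two bonds form: C7-C5 and N8-H9. Two bonds break: C5-N1 and H9-N9. C7-N8 drops to a single bond. N1-N9 rises to a double bond. C7, C5 and the methylene between them end up as a ring of three atoms. The other product keeps its three nitrogens in a row. At the transition state, the reacting atoms N8, C7, C5, N1, N9 and H9 form a ring of six atoms. That is my inventory. I commit to it.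

What should such a move cost? The forecaster reasoned that closing a ring of three by displacement at C5 would be awkward. The attacking carbon should be held close to C5 by the methylene between them, and the angle of attack should be far from ideal. The forecaster expected a barrier above that of an ordinary hydrogen shift through a ring of six. And the look of the saddle point? The forecaster reasoned that the leaving bond would have to stretch before the new carbon-carbon bond could gain any bonding. The hydrogen shift should be roughly synchronous. The forecaster concluded that the transition state would be central, neither early nor late. It expected a stretched C5-N1 and a partly formed N8-H9 there. It guessed a figure for the barrier and for each of those two distances.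

I turn to the calculation and begin with the height. What follows is electronic energy at ωB97M-V/def2-TZVP on geometries from B3LYP-D3(BJ)/def2-SVP in the gas phase wherever nothing else is named, with each barrier counted from the minimum at the reactant end of the path. For this step the calculation gives a 74.3 kcal/mol barrier in electronic energy above the minimum at the reactant end of the path at ωB97M-V/def2-TZVP//B3LYP-D3(BJ)/def2-SVP in the gas phase. The blind forecast of 56.0 kcal/mol for the barrier in electronic energy above the minimum at the reactant end of the path at ωB97M-V/def2-TZVP//B3LYP-D3(BJ)/def2-SVP in the gas phase lies 18.3 kcal/mol under the calculated value. I note the overall balance too: the step has a reaction energy of 14.5 kcal/mol in electronic energy between the minima at the two ends of the path at ωB97M-V/def2-TZVP//B3LYP-D3(BJ)/def2-SVP in the gas phase.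

Now the geometry, one bond at a time. C5-N1 is my next stop. The path opens with a C5-N1 distance of 1.46 Å at the reactant end of the path. Then comes a C5-N1 distance of 2.54 Å at the transition state. The forecast of 2.15 Å for C5-N1 is 0.39 Å shorter than the calculated value.

Now the hydrogen in transit. The path opens on the donor side with an H9-N9 distance of 1.02 Å at the reactant end of the path, and the saddle point has an H9-N9 distance of 1.31 Å at the transition state. On the receiving side, the path closes with an N8-H9 distance of 1.02 Å at the product end of the path. The optimised saddle point has an N8-H9 distance of 1.25 Å at the transition state. The forecast of 1.28 Å for N8-H9 is 0.03 Å longer than the calculated value and counts as a hit.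

The ring closure remains. The saddle point has a C7-C5 distance of 2.26 Å, and the path closes with a C7-C5 distance of 1.52 Å at the product end of the path.

Distances give me no common measure, so I move to bond orders. The charges are IAO charges and the bond orders are of Wiberg's kind, in the IAO basis, at B3LYP-D3(BJ)/def2-SVP. The bond order of N8-H9 at the transition state, 0.48, is larger than that of C7-C5, 0.21. The bond order of C5-N1 at the transition state, 0.29, is smaller than that of H9-N9, 0.43. The two remaining bonds have a bond order of 1.46 for N1-N9 at the transition state and a bond order of 1.61 for C7-N8.

Where does the charge go? I look at the two ends of the breaking bond. The carbon end goes from a charge of -0.14 e on C5 at the reactant end of the path to a charge of -0.51 e on C5 at the transition state. The nitrogen end goes from a charge of -0.08 e on N1 at the reactant end of the path to a charge of -0.01 e on N1 at the transition state.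

How far has each bond come? For the heavy atoms, C5-N1 has covered 72% of the way to its product bond order. For the ring closure, C7-C5 has covered 22% of the way to its product bond order. Setting these two side by side, at the transition state, C5-N1 is further along than C7-C5, and along the path C5-N1 changes before C7-C5. On the hydrogen transfer, H9-N9 has covered 55% of the way to its product bond order at the transition state, and N8-H9 has covered 53% of the way to its product bond order. That pair gives me one statement: at the transition state, H9-N9 and N8-H9 are about equally far along, and along the path H9-N9 and N8-H9 change together. Measured against the ring closure, at the transition state, H9-N9 is further along than C7-C5, and N8-H9 is further along than C7-C5 at the transition state. One thing about the whole route: the path has a single stage. Over all four bonds, the four forming and breaking bonds have made 50% of their change in bond order on average at the transition state. On the position of the saddle point, the blind forecast that the transition state would be central holds: the saddle point is central.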